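Frontier orbital energies open this walk through the step, and they belong to two molecules: partner A is `[CH2-:3][N+:9]#[C:1]CCC`, which bears C1, C3 and N9, and partner B is `C/[N:6]=[CH:4]/CC(F)(F)F`, which bears C4 and N6. On one side the calculation places the HOMO of partner A at -5.3 eV at B3LYP-D3(BJ)/def2-SVP and the LUMO of partner A at -0.1 eV at B3LYP-D3(BJ)/def2-SVP. On the other side stand the HOMO of partner B at -7.2 eV at B3LYP-D3(BJ)/def2-SVP and the LUMO of partner B at -0.6 eV at B3LYP-D3(BJ)/def2-SVP.

What do these two molecules have to become? The step as drawn is `CCC[C:1]#[N+:9][CH2-:3].C/[N:6]=[CH:4]/CC(F)(F)F>>CCC[C:1]1=[N:9][CH2:3][N:6](C)[C@H:4]1CC(F)(F)F`. As drawn, from left to right, this step is a 1,3-dipolar cycloaddition of a nitrile ylide to an imine. In partner A, a propyl group sits on C1, and N9 carries a formal positive charge between C1 and the methylene carbon C3, which carries a formal negative one. In partner B, N6 bears a methyl group, and C4 bears a methylene group that ends in a trifluoromethyl group. The new bonds are C1-C4 and C3-N6, C1-N9 drops from a triple to a double bond, and C4-N6 drops to a single bond. The product holds a five-membered ring.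

Which pairing of filled and empty orbitals lies closer in energy? Read from the two partners, the gap from the HOMO of partner B to the LUMO of partner A at B3LYP-D3(BJ)/def2-SVP, 7.2 eV, is larger than the gap from the HOMO of partner A to the LUMO of partner B at B3LYP-D3(BJ)/def2-SVP, 4.7 eV.

Do the atoms show electrons moving as the partners meet? Here the charges are IAO charges and the bond orders are of Wiberg's kind, in the IAO basis, at B3LYP-D3(BJ)/def2-SVP. Partner A's methylene end has a charge of -0.31 e on C3 at the reactant end of the path and then a charge of -0.18 e on C3 at the transition state. Across from it, the nitrogen of partner B has a charge of -0.26 e on N6 at the reactant end of the path and then a charge of -0.31 e on N6 at the transition state.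

How long are the new contacts at the saddle point? The optimised structure, with a single imaginary frequency of 291i cm-1, has lengths of 2.30 Å for C1-C4 and 2.39 Å for C3-N6 at the transition state. The finished ring has a C1-C4 distance of 1.53 Å at the product end of the path and a C3-N6 distance of 1.47 Å.

How far have the bonds come by then? The calculation finds a C1-C4 bond order of 0.28 at the transition state and a C3-N6 bond order of 0.23. In the old framework there stand a C4-N6 bond order of 1.66 and a C3-N9 bond order of 1.50. Put as progress, the two forming bonds have made 25% of their change in bond order on average.

Does the path pause anywhere on its way to the ring? The path runs in one stage, and along the path C1-C4 and C3-N6 change together. Where, then, does the saddle point lie between the two ends? The saddle point is early.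

What does it cost to bend each partner into shape? Energies enter the account here, and unless the sentence names something else, read every energy as electronic energy at ωB97X-D/def2-TZVP on geometries from B3LYP-D3(BJ)/def2-SVP in the gas phase and every barrier as measured from the separated molecules. For the two partners, the electronic distortion energy of partner A at B3LYP-D3(BJ)/def2-SVP in the gas phase, 11.4 kcal/mol, is larger than that of partner B, 6.5 kcal/mol. Once bent and brought into contact, the pair shows an electronic interaction energy of -15.6 kcal/mol between the two distorted partners at the transition state at B3LYP-D3(BJ)/def2-SVP in the gas phase.

How high is the pass, and where does the step come to rest? The climb comes out as a barrier of 6.2 kcal/mol above the separated molecules, in electronic energy at ωB97X-D/def2-TZVP//B3LYP-D3(BJ)/def2-SVP in the gas phase. The step closes with a reaction energy of -65.7 kcal/mol between the separate, relaxed molecules of the two sides, in electronic energy at ωB97X-D/def2-TZVP//B3LYP-D3(BJ)/def2-SVP in the gas phase.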